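The question is how far along its path the saddle point of the step `O=[C:7]=[CH:6]/[CH:3]=[CH:1]\[CH:4]=[CH:5]\Oc1ccccc1>>O=[C:7]1[CH:6]=[CH:3][CH:1]=[CH:4][C@H:5]1Oc1ccccc1` lies, and where that stands among the steps of its class. One bond has to be made, C7-C5, and the other five changes are changes of bond order along the chain that joins those two atoms. C6-C3 rises to a double bond, and C1-C4 rises to a double bond. C7-C6 drops to a single bond, C3-C1 drops to a single bond, and C4-C5 drops to a single bond. As drawn, from left to right, this step is a six-electron ring closure of a dienylketene to a cyclohexa-2,4-dienone.

The reactant `O=[C:7]=[CH:6]/[CH:3]=[CH:1]\[CH:4]=[CH:5]\Oc1ccccc1` is an open chain of six carbon atoms, with a ketene unit at one end and a phenoxy group at the other. Reading along the chain from the ketene end, C7 carries the ketene oxygen and no hydrogen, and it is doubly bonded to C6. C6 carries one hydrogen and is singly bonded to C3. C3 and C1 each carry one hydrogen and share a double bond, drawn with C6 and C4 on the same side of it. C1 is singly bonded to C4, which carries one hydrogen and is doubly bonded to C5. C5 carries one hydrogen and the oxygen of the phenoxy group, and that oxygen is drawn across the double bond from C1.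

The product `O=[C:7]1[CH:6]=[CH:3][CH:1]=[CH:4][C@H:5]1Oc1ccccc1` is a six-membered ring of carbon atoms with a ketone group in it. In this ring, C7 is the ketone carbon, still carrying its oxygen and now bonded to both C6 and C5. The ring double bonds are C6-C3 and C1-C4, and the hydrogens on C6, C3, C1 and C4 stay where they were. C5 now has four single bonds, to C7, to C4, to its hydrogen and to the phenoxy oxygen, and it is drawn as a stereocentre of one configuration. The new bond therefore joins the ketone carbon to the carbon that bears the phenoxy group.

Energies are electronic, at B3LYP-D3(BJ)/def2-SVP in the gas phase, counted from the minimum at the reactant end of the path; how far a bond has come means the share made of its change in Wiberg bond order between the path's two ends. This step's barrier is 8.0 kcal/mol and its reaction energy -19.6 kcal/mol. The saddle point in numbers: C7-C5 2.15 Å (bond order 0.30). The forming bond has come 31% of its way at the saddle point; the 94 steps of its class computed alike show a median of 28%, eight of ten between 25% and 29%: this step lies over the upper end of that span. Of these steps the half with a reaction energy of -28.2 kcal/mol or under has its saddle points at a median of 27%, the other half at 28%: within a point of each other: in this class the two halves do not part; this step is of the less downhill half. Beside two other classes computed alike, from the most downhill on, each with its median reaction energy and the median of how far the bonds have come at its saddle points: 158 steps of the kind a 1,3-dipolar cycloaddition of an azimine to an alkyne: -51.5 kcal/mol, 30%; this step's own class, 94 steps: -28.2 kcal/mol, 28%; 284 steps of the kind a four-electron ring opening of a 1-azetine: -6.2 kcal/mol, 46%. Eight of ten or more of the steps of this step's class keep within 3 points of its median; allow for as much on a next step of the class.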